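`C[C:7](=O)[CH:6](C)C[C:3](C)=[CH2:9]`

What happens to the bonds in this step, and how far and which way is its barrier corrected?

The bonds change in a ring of four reacting atoms at the saddle point, C3, C6, C7 and C9, in this reaction: `C[C:7](=O)[CH:6](C)C[C:3](C)=[CH2:9]>>C[C:7](=O)[CH2:9][C:3]1(C)C[CH:6]1C`. In this step, as in every member of its class, two carbon-carbon bonds form, a carbon-carbon bond breaks and a carbon-carbon double bond becomes a single bond; the members are steps that start from one molecule, all from a public data set and recomputed here. Of a structure only the changing bonds, and which of them have an atom in common, decide on membership; 10 non-hydrogen atoms is the largest member's size.

Let us read the reactant slowly. It is an open-chain ketone that also holds a terminal alkene. C7 is the carbonyl carbon: it bears the oxygen and a methyl group, and a single bond joins it to C6. C6 bears a hydrogen and a methyl group, and a methylene group links it to C3. C3 carries a methyl group and is doubly bonded to C9, a methylene end with two hydrogens.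

Now the changes. C6-C7 breaks, and C7-C9 forms, which attaches the carbonyl carbon to the methylene end. C6-C3 forms, and C3-C9 drops to a single bond. The product is a cyclopropane: the new C6-C3 bond closes a three-membered ring of C3, C6 and the linking methylene carbon. In that ring C3 bears a methyl group and the C9 methylene, which leads on to the carbonyl carbon, and C6 bears a hydrogen and a methyl group.

B3LYP-D3(BJ)/def2-SVP, gas phase, for energies, geometries and harmonic frequencies alike; in this class one molecule passes through the saddle point, and both barriers count from the minimum at the reactant end of the path. To the electronic barrier is added the change in zero-point energy, the energy that a molecule's vibrations keep even at absolute zero. -1.6 kcal/mol: that is the correction of this step, whose barrier is 72.4 kcal/mol in electronic energy and 70.8 kcal/mol with zero-point energy. The class is counted over 257 steps: their median correction is -2.0 kcal/mol, and four in five of them fall between -3.1 kcal/mol and -1.3 kcal/mol; the step told here lies inside that range. Taking 2.0 kcal/mol off the electronic barrier of each of these steps gave the one with zero-point energy to within 1.1 kcal/mol in at least four cases in five: the margin to keep. Applied here the rule yields 70.4 kcal/mol, the calculation 70.8 kcal/mol; that leaves 0.4 kcal/mol, which is inside the margin.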